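The bonds that have to be made and broken are read from the labelled reaction: `CO[B:1](OC)[CH2:2][CH:5]=[CH2:6].CC[CH:8]=[O:9]>>CC[C@H:8]([CH2:6][CH:5]=[CH2:2])[O:9][B:1](OC)OC`. As drawn, from left to right, this step is an allylboration of an aldehyde. Two bonds form, C6-C8 and B1-O9, and one breaks, C2-B1. Three further bonds change their order as drawn: C5-C2 rises to a double bond, C6-C5 drops to a single bond, and O9-C8 drops to a single bond. The boron compound, `[CH2:6]=[CH:5][CH2:2][B:1](OC)OC`, is dimethyl allylboronate. Its boron atom B1 has three bonds: two to the oxygens of methoxy groups and one to the methylene carbon C2. C2 is joined to C5, which bears one hydrogen, and C5 is doubly bonded to C6, a methylene end with two hydrogens. The other molecule, `CC[CH:8]=[O:9]`, is propanal. Its carbonyl carbon C8 bears one hydrogen and an ethyl group, and O9 is bonded to C8 alone. Neither molecule carries a formal charge. The new carbon-carbon bond arises at C6, the end of the three-carbon unit that carries no boron. At the saddle point the six reacting atoms B1, C2, C5, C6, C8 and O9 form a ring, and its shape is a boat. In the product, `[CH2:2]=[CH:5][CH2:6][C@@H:8](CC)[O:9][B:1](OC)OC`, C8 is a stereocentre bearing a hydrogen, the ethyl group, O9 and C6, and the chain ends in a vinyl group made of C5 and C2. B1 now bears three oxygens: those of the two methoxy groups and O9. Counted from the separated molecules: electronic energies, gas phase, geometries from B3LYP-D3(BJ)/def2-SVP throughout. The barrier of this step: 15.1 kcal/mol at B3LYP/def2-SVP; 7.0 kcal/mol at B3LYP-D3(BJ)/def2-SVP; the move, -8.1 kcal/mol. That move has a median of -9.0 kcal/mol in its class (56 steps computed alike) and runs from -10.0 kcal/mol to -7.9 kcal/mol in eight of ten: this step lies inside that span. For a next step of this class computed alike: add the class's median to the barrier at B3LYP/def2-SVP and allow for 1.1 kcal/mol: so near the sum came to the barrier at B3LYP-D3(BJ)/def2-SVP in eight of ten or more of these steps. Held against this step: the sum, 6.1 kcal/mol, lies 0.9 kcal/mol from the barrier at B3LYP-D3(BJ)/def2-SVP, 7.0 kcal/mol: inside the allowance.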